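Two of the four members come first: the methylsulfonyl member, `C=CC[N:3]=[N+:9]=[N-:8].CS(=O)(=O)[C:2](C)=[CH2:4]>>C=CC[N:3]1[N:9]=[N:8][CH2:4][C@:2]1(C)S(C)(=O)=O`, and the hydroxymethyl member, `C=CC[N:3]=[N+:9]=[N-:8].C[C:2](CO)=[CH2:4]>>C=CC[N:3]1[N:9]=[N:8][CH2:4][C@:2]1(C)CO`. Each joins the same azide, `C=CCN=[N+]=[N-]`, to an alkene whose inner carbon, C2, holds a methyl group and one further group. The outer carbon, C4, is a plain methylene end.

What do these two drawings share with the other two members? The same atoms react in all four. Two bonds form, N3-C2 and N8-C4, and a ring of five atoms closes through N3, N9, N8, C4 and C2. C2-C4 drops to a single bond, and N3-N9 drops to a single bond. The formal charges drawn on the azide nitrogens are gone in the product. The carbon chain on N3, with its terminal double bond, stays outside the ring and keeps that double bond.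

What differs, and where does it sit? Only the group on C2 changes, and it stands directly on a reacting atom, the one that takes up N3. Nothing varies at C4 or on the azide. The four alkenes fall into three groups by the atom that binds to C2. The formyl member, `C=C(C)C=O`, and the acetyl member, `C=C(C)C(C)=O`, bind through a carbonyl carbon, which holds a hydrogen in the first and a methyl group in the second. Both of these have the carbonyl group s-trans to the reacting double bond at the transition state. The hydroxymethyl member, `C=C(C)CO`, binds through a saturated carbon that carries a hydroxyl oxygen. The methylsulfonyl member, `C=C(C)S(C)(=O)=O`, binds through sulfur.

How high is the barrier in each? Unless something else is named, barriers are counted from the separated molecules and given in electronic energy, in the gas phase, at ωB97M-V/def2-TZVP//B3LYP-D3(BJ)/def2-SVP. Across the four alkenes, in rising order of the barrier in electronic energy above the separated molecules at ωB97M-V/def2-TZVP//B3LYP-D3(BJ)/def2-SVP in the gas phase: the methylsulfonyl member, 16.2 kcal/mol; the acetyl member, 18.2 kcal/mol, and the formyl member, 18.5 kcal/mol, about the same; the hydroxymethyl member, 20.1 kcal/mol. That gives a range of 3.9 kcal/mol between the lowest and the highest value of the barrier in electronic energy above the separated molecules at ωB97M-V/def2-TZVP//B3LYP-D3(BJ)/def2-SVP in the gas phase in the series.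

Which other quantity moves along with these barriers? The energy of the whole reaction is the obvious place to look, since it needs only the two ends of the path. Across the four products, in rising order of the reaction energy in electronic energy between the separate, relaxed molecules of the two sides at ωB97M-V/def2-TZVP//B3LYP-D3(BJ)/def2-SVP in the gas phase: the hydroxymethyl member, -33.3 kcal/mol, and the methylsulfonyl member, -32.8 kcal/mol, about the same; the acetyl member, -28.4 kcal/mol, and the formyl member, -28.3 kcal/mol, about the same.

Does the reaction energy go along with the barrier here?

Among the four members, in two of the four pairs that differ in both, the lower barrier in electronic energy above the separated molecules at ωB97M-V/def2-TZVP//B3LYP-D3(BJ)/def2-SVP in the gas phase goes with the lower reaction energy between the separate, relaxed molecules of the two sides, in the other two with the higher: the two do not go one way together; in one further pair the barrier differs though the reaction energy does not.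

Now the transition states. How far have the two new bonds come there? Bond orders can answer that, and bond orders are Wiberg bond orders in the IAO basis, at B3LYP-D3(BJ)/def2-SVP. For the whole series, the transition state is early in all four members. Back at the two members of the opening, N3-C2 has made 34% of its change in bond order at the transition state of the methylsulfonyl member, and N8-C4 has made 44% of its change in bond order. Beside it, N3-C2 has made 31% of its change in bond order at the transition state of the hydroxymethyl member, and N8-C4 has made 38% of its change in bond order. Turning to the carbonyl groups, N3-C2 has made 30% of its change in bond order at the transition state of the formyl member, and N8-C4 has made 44% of its change in bond order. Likewise, N3-C2 has made 30% of its change in bond order at the transition state of the acetyl member, and N8-C4 has made 42% of its change in bond order.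

What remains is the geometry of the same four structures: how far apart do the reacting atoms stand? For the sulfur group and the hydroxyl-bearing group, N3-C2 at the transition state of the methylsulfonyl member, 2.13 Å, is longer than N8-C4, 2.02 Å, and N8-C4 at the transition state of the hydroxymethyl member, 2.13 Å, is shorter than N3-C2, 2.17 Å. The carbonyl pair has its own values: N8-C4 at the transition state of the formyl member, 2.04 Å, is shorter than N3-C2, 2.17 Å, and N8-C4 at the transition state of the acetyl member, 2.06 Å, is shorter than N3-C2, 2.16 Å.

Does the N8-C4 distance at the transition state go along with the barrier?

Among the four members, in every pair that differs in both, the lower barrier in electronic energy above the separated molecules at ωB97M-V/def2-TZVP//B3LYP-D3(BJ)/def2-SVP in the gas phase goes with the shorter N8-C4 distance at the transition state; in one further pair the barrier differs though that distance does not.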